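Which bonds have to be made and broken, label by label, in `C1CC1[N+:1](=[CH2:5])[O-:9].C[C:3]#[C:4]Br>>C[C:3]1=[C:4](Br)[CH2:5][N:1](C2CC2)[O:9]1`? The step drawn here, read from left to right, is a 1,3-dipolar cycloaddition of a nitrone to an alkyne. You need two new bonds: C5-C4 forms and O9-C3 forms. Where do their ends sit on the left of the arrow? C5 and O9 are the two outer atoms of the nitrone `[CH2:5]=[N+:1]([O-:9])C1CC1`, with N1 standing between them. C3 and C4 are the two carbons of the triple bond in the alkyne `CC#CBr`. Each molecule therefore brings two atoms to the new bonds.

And what is broken? Nothing outright: the other changes are changes of bond order. C5-N1 drops to a single bond. The triple bond C4-C3 stands as a double bond in the product `C[C:3]1=[C:4](Br)[CH2:5][N:1](C2CC2)[O:9]1`. N1-O9 is drawn as a single bond on both sides of the arrow, and the formal charges of the nitrone, plus on N1 and minus on O9, are absent from the product.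

Now look at what the reacting atoms carry, and take them in turn. C5 is a methylene end: it bears two hydrogens and no other group, on both sides of the arrow. N1 bears a cyclopropyl group, a ring of three carbons joined to N1 through one of them, and you find that group on N1 in the product as well. O9 bears no group of its own. C3 bears a methyl group, and C4 bears a bromine atom.

So what do the new bonds join? C5-C4 joins the methylene carbon to the carbon with the bromine, and O9-C3 joins the oxygen to the carbon with the methyl group. The product is a ring of five atoms, O9, C3, C4, C5 and N1, with its double bond between C3 and C4.

At the saddle point the reacting atoms form a ring of five atoms. The path runs from that saddle point down to both ends. How far have C5-C4 and O9-C3 come there, and where does this step stand among its like?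

How far a bond has come means the share that it has made of its change in Wiberg bond order between the path's two ends; energies are electronic, at B3LYP-D3(BJ)/def2-SVP, in the gas phase, counted from the complex of the two partners. 15.9 kcal/mol up to the saddle point, -44.0 kcal/mol from end to end of the path. The saddle point has C5-C4 at 2.16 Å (bond order 0.34) and O9-C3 at 2.24 Å (bond order 0.25). 29%: so far, on the mean, the two forming bonds have come at the saddle point; over 223 steps of the class, computed alike, the median is 31%, and the middle eight tenths run from 28% to 33%: this step lies at the lower edge of that span, within a point of its end. Cut in two at their median reaction energy, -43.3 kcal/mol, these steps part so: the more downhill half has its saddle points at a median of 29%, the other half at 32%: in this class the bonds have come less far at the saddle points of the more downhill steps; this step is of the more downhill half. Over 87 classes computed alike the classes' saddle points lie at a median of 27% in the most downhill third of the classes, by their median reaction energies (-107.9 kcal/mol to -31.5 kcal/mol), of 39% in the middle third and of 51% in the third at the uphill end (-9.5 kcal/mol to +39.7 kcal/mol); this step's class, at -43.3 kcal/mol, stands in the first third; for related steps textbooks know this direction, the more downhill the earlier the saddle point, as the Hammond postulate. A next step of this step's class has 3 points to allow for around the class's median: eight of ten or more of its steps keep within that; less far the more downhill that next step is.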